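`C[CH:11]=[CH2:4].CC[C:2](=O)[C:9]#N>>CC[C:2](=O)[CH2:4][CH:11](C)[C:9]#N` is the first reaction and `C[CH:6]1NC(N)[C:8]1=O.[OH2:3]>>C[CH2:6]NC(N)[C:8](=O)[OH:3]` is the second reaction. When propanoyl cyanide adds across propene and water opens the four-membered ring ketone, which of the two barriers stands higher in electronic energy, and how far apart do the two lie once free energy is counted?

Take the first reaction the way a synthetic chemist reads any scheme, one partner at a time. Propene is the alkene. It has a methyl group on C11 and a plain methylene end at C4, and these two carbons share the double bond. The partner is propanoyl cyanide. Its carbonyl carbon, C2, carries an ethyl group on one side and a cyano group on the other, and C9 is the carbon of that cyano group. The carbonyl and the cyano group are joined directly, through C2-C9. Now read across the arrow. C2-C9 breaks. C11-C9 forms, and the cyano group now stands on the alkene carbon that bears the methyl group. C4-C2 forms, and the carbonyl carbon is now tied to the methylene end. C11-C4 drops to a single bond. The ethyl group and the carbonyl oxygen come through on C2 untouched. The product is an open chain with a ketone and a nitrile in it, and the carbon-carbon double bond of propene is gone. Walk along that chain from the ketone: the carbonyl carbon C2, then the methylene C4, then C11 with its methyl and its cyano group. Every atom at the changing bonds here is a carbon.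

The second reaction starts from a cyclic ketone and from water. The ring is a four-membered one, built from C6, a ring nitrogen, a carbon bearing an amino group, and the carbonyl carbon C8. C6 also bears a methyl group, and C6 and C8 are bonded directly to each other, right beside the carbonyl. Water brings in O3 and H3. Across the arrow, C6-C8 breaks, and the ring opens. O3-H3 breaks as well. C8-O3 forms, so C8 now carries a hydroxyl group beside its carbonyl oxygen, and that makes a carboxylic acid. C6-H3 forms, so C6 ends up as the methylene of an ethyl group on the nitrogen. The product is an open chain again: an ethyl group on nitrogen, and that nitrogen joined to a carbon bearing the amino group and the carboxylic acid. The amino group and the nitrogen come through with their bonds in place.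

Lay the two schemes next to each other and some things line up. In each drawing the two ends of one bond go to the two ends of another bond. In each, two new bonds form, and at the transition state the reacting atoms form a ring of four atoms. Each product is an open chain with a carbonyl group in it. The schemes also part ways. In the first drawing the bond that receives the new partners is a carbon-carbon double bond, and its two carbons stay joined. In the second drawing the receiving bond is a ring bond, and its two carbons come apart. One bond breaks in the first drawing and two break in the second. A ring is lost in the second drawing, and the first drawing has no ring anywhere.

Now the pair as a pair: in the second reaction a hydrogen is among the atoms whose bonds form or break, in the first reaction none is; both start from two molecules and end as one; the two are paired because their electronic barriers lie within 5.0 kcal/mol, their heavy atoms within three, they share no molecule and are not of one class.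

The level is ωB97M-V/def2-TZVP on geometries from B3LYP-D3(BJ)/def2-SVP in the gas phase throughout; each barrier is counted from the separated molecules. Temperature 298.15 K; zero-point and thermal terms from a frequency calculation at B3LYP-D3(BJ)/def2-SVP.

The first reaction's barrier in kcal/mol: electronic energy 48.7; with zero-point energy 49.7; enthalpy 48.9; free energy (harmonic, 1 atm) 62.6; free energy (low modes after Grimme, 1 M) 60.8.

From electronic energy to free energy, the second reaction's barrier in kcal/mol reads 51.7 (electronic energy), 51.8 (zero-point energy added), 50.1 (enthalpy), 62.2 (free energy, harmonic, 1 atm), 60.3 (free energy, low modes after Grimme, 1 M).

At 298.15 K a move of the standard state from 1 atm to 1 M takes 1.9 kcal/mol (RT ln 24.46) off both free-energy barriers: two molecules become one saddle point in each reaction. The low modes' treatment after Grimme moves the first reaction's barrier by about 0.0 and the second's by about 0.0 kcal/mol in the last step, apart from the standard state.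

In electronic energy the second reaction's barrier is the higher by 3.0 kcal/mol; in free energy (low modes after Grimme, 1 M) the two lie within 1.0 kcal/mol of each other: the gap has closed to within that mark. Step by step, the first reaction's barrier less the second's changes by +0.9 with zero-point energy, by +0.9 on the way to enthalpy, by +1.6 on the way to free energy and by +0.1 kcal/mol in the last step: together +3.5 kcal/mol, from -3.0 kcal/mol in electronic energy to +0.5 kcal/mol in free energy (low modes after Grimme, 1 M); a plus raises the first reaction's barrier against the second's. No other step moves the gap as far as the step to free energy does; among pairs of this kind (a hydrogen at the changing bonds in one reaction alone; both from two molecules to one) chosen as this one is, computed alike, in which one step leads at all, it is that step in 42 of every 100. Going from enthalpy to free energy (harmonic, 1 atm) moves the first reaction's barrier by +13.7 and the second reaction's by +12.1 kcal/mol: the first reaction's step is the higher by 1.6 kcal/mol. The first reaction's step from enthalpy to free energy (harmonic, 1 atm), +13.7 kcal/mol, by its parts: +10.7 from translation, +5.8 from rotation, -2.8 kcal/mol from vibrations. Of the second reaction's step of +12.1 kcal/mol from enthalpy to free energy (harmonic, 1 atm), translation gives +10.2, rotation +2.9, the vibrations -1.0 kcal/mol. From the motion of whole molecules (translation and rotation) come 3.4 kcal/mol between the two steps, and 1.8 kcal/mol of that is taken back by the vibrations; the larger of the two differences comes from the motion of whole molecules in 82 of 100 pairs of this kind in which this step leads. As in 67 of 100 pairs of this kind, the reaction with a hydrogen among the atoms whose bonds form or break has the lower zero-point step; this share is counted over all pairs of the kind, and asks only which zero-point step is the lower.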